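Two bonds have to break in `CCOC(=O)[C:6]1=[CH:5][CH2:7][S:1](=O)(=O)[C:9]1(C)C>>CCOC(=O)[C:6]([CH:5]=[CH2:7])=[C:9](C)C.O=[S:1]=O`: C7-S1 and C9-S1. The step drawn here, read from left to right, is a cheletropic loss of sulfur dioxide from a 3-sulfolene to a diene. What else can you read off the drawing? The reactant is a five-membered ring holding one sulfur. C9 carries two methyl groups, C7 carries two hydrogens, and the ester group stands on C6, at one end of the ring's double bond. Between the drawn structures, C5-C6 drops to a single bond, while C7-C5 and C6-C9 each rise to a double bond. So the sulfur is held by two quite differently substituted carbons. That leaves you with some questions. How far has each carbon-sulfur bond gone at the saddle point? Where does the charge go? How high is the climb?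

Start with the lengths. The reactant has C7-S1 at 1.84 Å at the reactant end of the path and C9-S1 at 1.89 Å. And at the saddle point? The optimised structure has 2.38 Å for C7-S1 and 2.37 Å for C9-S1 at the transition state.

Now turn to bond orders and charges. The charges are IAO charges and the bond orders are of Wiberg's kind, in the IAO basis, at B3LYP-D3(BJ)/def2-SVP. How far have the two bonds come? The bond order of C7-S1 at the transition state, 0.30, and that of C9-S1, 0.30, are about the same, and the two breaking bonds have made 60% of their change in bond order on average at the transition state. What about the carbon chain that becomes the diene? There you find a C7-C5 bond order of 1.43, a C6-C9 bond order of 1.28 and a C5-C6 bond order of 1.43.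

Where is the charge going? The sulfur has 1.88 e on S1 at the reactant end of the path, then 1.48 e on S1 at the transition state. The carbon with the two hydrogens has -0.44 e on C7 at the reactant end of the path, then -0.33 e on C7 at the transition state. The carbon with the methyl groups has -0.11 e on C9 at the reactant end of the path, then 0.04 e on C9 at the transition state.

Where does this structure lie between the two ends? The saddle point is central, and the path has a single stage.

Now for the energies. The setting, unless another is named: electronic energy, ωB97X-D/def2-TZVP//B3LYP-D3(BJ)/def2-SVP, the gas phase, with a barrier measured from the reactant at its lowest located minimum. How high is the climb? The calculation gives a barrier of 37.9 kcal/mol above the reactant at its lowest located minimum, in electronic energy at ωB97X-D/def2-TZVP//B3LYP-D3(BJ)/def2-SVP in the gas phase. And where does the step end? It ends with a 21.2 kcal/mol reaction energy between the separate, relaxed molecules of the two sides, in electronic energy at ωB97X-D/def2-TZVP//B3LYP-D3(BJ)/def2-SVP in the gas phase.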